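How high is the barrier of this step, and what does its transition state look like, for somebody who starts from the drawing alone?

Let us take it slowly. The forecaster could see the drawn structures, the bonds that change, the level and the medium, but it could see no number of the calculation. Here is the reaction that lay in front of it: `COC(=O)[c:5]1[cH:4][cH:3]oc(=O)[cH:7]1.CO[C:6]#[CH:1]>>COC(=O)[C:5]1=[CH:4][C@H:3]2OC(=O)[C@@H:7]1[CH:1]=[C:6]2OC`. The step drawn here, read from left to right, is a Diels-Alder reaction of a 2-pyrone with an alkyne. Partner A is `COC(=O)[c:5]1[cH:4][cH:3]oc(=O)[cH:7]1`, which bears C3, C4, C5 and C7, and partner B is `[CH:1]#[C:6]OC`, which bears C1 and C6.

Now read the drawing with me. In the product C7 is bonded to C1 and C3 to C6, so two bonds form and a new ring closes. The ester group sits on C5, the methoxy group on C6, the lactone carbonyl next to C7 and the ring oxygen on C3. In the product C5-C4 is drawn double, C7-C5 and C4-C3 single, and C1-C6 double.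

The forecaster reasoned that the ester and the lactone carbonyl would make the pyrone ring electron-poor, and that the methoxy group would make the alkyne electron-rich. That pairing should send C1 toward C7, and the forecaster expected C7-C1 to be the short bond of the two. C3-C6 was expected to stay long. The forecaster reasoned that the linear triple bond would have to bend, and that the polar pairing should offset part of that cost. The forecaster concluded that the step would be reasonably accessible from the complex. The forecaster concluded that one short bond and one long bond would give a structure close to neither end of the path, so the transition state should be central.

Now let us go through what the calculation gives, beginning with the geometry. The calculation has a C7-C1 distance of 2.28 Å at the transition state. The forecast of 2.12 Å for C7-C1 was 0.16 Å too short. Turning to the other new bond, the optimised structure has a C3-C6 distance of 2.22 Å. The forecast of 2.62 Å for C3-C6 was 0.40 Å too long. C7-C1 at the transition state, 2.28 Å, is longer than C3-C6, 2.22 Å. The path ends at a C7-C1 distance of 1.53 Å at the product end of the path and a C3-C6 distance of 1.52 Å.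

How far have these bonds come? The charges are IAO charges and the bond orders are of Wiberg's kind, in the IAO basis, at B3LYP-D3(BJ)/def2-SVP. The forming bonds carry a bond order of 0.30 for C7-C1 at the transition state and a bond order of 0.29 for C3-C6. Within the old ring the calculation has a bond order of 1.36 for C5-C4, a bond order of 1.38 for C7-C5 and a bond order of 1.42 for C4-C3. The alkyne contributes a bond order of 2.36 for C1-C6. C7-C1 has made 31% of its change in bond order, and C3-C6 has made 30% of its change in bond order. The two forming bonds have made 31% of their change in bond order on average. The blind forecast that the transition state would be central does not hold: this is an early transition state. The path has a single stage, and C7-C1 and C3-C6 are about equally far along at the transition state. The balance of the two new bonds appears as a synchronicity of 0.99 at the transition state.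

That leaves the energy. Energies are given in electronic energy at ωB97M-V/def2-TZVP//B3LYP-D3(BJ)/def2-SVP in the gas phase, unless something else is named, and a barrier is counted from the complex of the two partners. Distorting the partners is the price of reaching this geometry. The electronic distortion energy of partner B at B3LYP-D3(BJ)/def2-SVP in the gas phase, 13.4 kcal/mol, is smaller than that of partner A, 16.6 kcal/mol. Set against this price is an electronic interaction energy of -13.8 kcal/mol between the two distorted partners at the transition state at B3LYP-D3(BJ)/def2-SVP in the gas phase. Over the whole step the calculation gives a reaction energy of -45.1 kcal/mol in electronic energy between the minima at the two ends of the path at ωB97M-V/def2-TZVP//B3LYP-D3(BJ)/def2-SVP in the gas phase.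

How high is the barrier itself? Keeping the structures of the saddle point and of the minima on both sides as B3LYP-D3(BJ)/def2-SVP gave them, the barrier in electronic energy above the complex of the two partners in the gas phase is 24.0 kcal/mol at B3LYP-D3(BJ)/def2-SVP, 25.6 kcal/mol at B3LYP/6-31G(d), 24.9 kcal/mol at B3LYP-D3(BJ)/def2-TZVP, 27.8 kcal/mol at ωB97X-D/6-311+G(d,p) and 25.8 kcal/mol at ωB97M-V/def2-TZVP. The blind forecast of 22.0 kcal/mol for the barrier in electronic energy above the complex of the two partners at ωB97M-V/def2-TZVP//B3LYP-D3(BJ)/def2-SVP in the gas phase was 3.8 kcal/mol too low.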